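`C[C:8](C)(/[CH:2]=[CH:5]/c1ccccc1Cl)[O:1][C:9]#[N:6]`

C8 is a tertiary carbon: it carries two methyl groups and the oxygen O1 of a cyanate group, whose carbon C9 is joined to the nitrogen N6. C8 is also joined to C2, and C2 is joined by a double bond to C5, which bears an ortho-chlorophenyl ring. Drawn in full, with labels on the reacting atoms, the step is `C[C:8](C)(/[CH:2]=[CH:5]/c1ccccc1Cl)[O:1][C:9]#[N:6]>>C[C:8](C)=[CH:2][C@@H:5](c1ccccc1Cl)[N:6]=[C:9]=[O:1]`.

One bond forms, N6-C5, and one breaks, O1-C8. C8-C2 rises to a double bond, C2-C5 drops to a single bond, C9-N6 drops from a triple to a double bond, and C9-O1 rises to a double bond.

As drawn, from left to right, this step is a [3,3]-sigmatropic rearrangement of an allylic cyanate or thiocyanate to an isocyanate or isothiocyanate.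

What should one look for from these structures alone? The forecaster pictured O1, C9, N6, C5, C2 and C8 as a cyclic array in a single transition state, with no intermediate and a single stage. It reasoned that the two methyl groups on C8 would stabilise a partial positive charge there as the carbon-oxygen bond breaks. It expected less help at C5 from the ortho-chlorophenyl ring, and it judged the cyanate nitrogen a poor nucleophile. Bond breaking should therefore run ahead of bond formation. The forecaster reasoned that the change of cyanate into isocyanate would be strongly downhill, so the whole step should be clearly exothermic and the transition state should lie early. It also thought that the tertiary carbon and the conjugating aryl group should make the shift facile.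

Now the path itself. Unless something else is named, barriers are counted from the minimum at the reactant end of the path and given in electronic energy, in the gas phase, at B3LYP-D3(BJ)/def2-SVP. Bond orders are Wiberg bond orders in the IAO basis. The two bonds to watch are N6-C5 and O1-C8.

At 2% of the stretch of the path in which the bonds change, the electronic energy at B3LYP-D3(BJ)/def2-SVP in the gas phase is 4.9 kcal/mol above the minimum at the reactant end of the path, with N6-C5 at 2.89 Å (bond order 0.02), O1-C8 at 1.60 Å (0.70).

Where does the transition state lie? The transition state comes at 32% of the stretch of the path in which the bonds change. Concerning its position, the blind forecast that the transition state would be early does not hold: early or late is judged here by the bond orders: on average the two forming and breaking bonds have come 40% of their way at the transition state (early under 40%, late over 60%), which makes it central; the place on the way, in per cent of the stretch, is a second measure.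

Do O1-C8 and N6-C5 change together or one after the other? The blind forecast that O1-C8 would change before N6-C5 along the path holds: along the path O1-C8 changes before N6-C5. Bond by bond, O1-C8 reaches half of its change at 21% of the stretch of the path in which the bonds change, and N6-C5 reaches half of its change at 72% of that stretch. O1-C8 is further along than N6-C5 at the transition state.

How many stages does the path have? The blind forecast that the path would run in one stage holds: the path has a single stage.

How high is the barrier? The calculation returns a 15.8 kcal/mol barrier at ωB97M-V/def2-TZVP//B3LYP-D3(BJ)/def2-SVP in the gas phase, in electronic energy, above the minimum at the reactant end of the path. The path itself has a 9.5 kcal/mol barrier at B3LYP-D3(BJ)/def2-SVP in the gas phase, in electronic energy, above the minimum at the reactant end of the path. The blind forecast of 22.0 kcal/mol for the barrier in electronic energy above the minimum at the reactant end of the path at B3LYP-D3(BJ)/def2-SVP in the gas phase came out 12.5 kcal/mol too high.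

Back on the path, the atoms to look at are again N6, C5, O1 and C8.

At 99% of the stretch of the path in which the bonds change, the electronic energy at B3LYP-D3(BJ)/def2-SVP in the gas phase is 11.7 kcal/mol below the minimum at the reactant end of the path, with N6-C5 at 1.54 Å (bond order 0.86), O1-C8 at 2.85 Å (0.01). The point at 99% of that stretch is not the path's end: its energy stands 14.0 kcal/mol above the minimum at the product end of the path. The step comes to a -25.7 kcal/mol reaction energy at B3LYP-D3(BJ)/def2-SVP in the gas phase, in electronic energy, between the minima at the two ends of the path.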